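I begin with what the forecaster could see: the structures, the bonds that change, the level, the medium and the question. It could see no number of the calculation. I write the step down first: `CC[C:4](=[C:10]=[O:9])[C:8](C)=[O:2].C1C[C:7](=[O:1])C1>>CC[C:4]1=[C:8](C)[O:2][C:7]2(CCC2)[O:1][C:10]1=[O:9]`.

The step drawn here, read from left to right, is a [4+2] cycloaddition of an alpha-oxoketene with a carbonyl compound to a 1,3-dioxin-4-one.

Partner A is `CC[C:4](=[C:10]=[O:9])[C:8](C)=[O:2]`, which bears O2, C4, C8, O9 and C10, and partner B is `[O:1]=[C:7]1CCC1`, which bears O1 and C7.

I read partner A along its chain. O2 is double-bonded to C8. C8 carries a methyl group and is joined to C4. C4 carries an ethyl group and is double-bonded to C10. C10 is double-bonded to O9. In partner B, C7 is double-bonded to O1. Partner B is a four-membered ring.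

I commit to the changes the drawing demands. O2-C7 forms. C10-O1 forms. C8-C4 rises to a double bond. O2-C8 drops to a single bond. C4-C10 drops to a single bond. C7-O1 drops to a single bond. The product holds a six-membered ring. C7 becomes a spiro centre.

Now I retell the forecaster's reasoning. The forecaster thought C10 was strongly electrophilic, and it reasoned that the lone pair of O1 should attack there. The forecaster judged O2 a much weaker nucleophile toward C7. The forecaster expected C10-O1 to be well on the way and O2-C7 to stay long.

Then the height of the barrier. The forecaster reasoned that partner A was a reactive diene. It reasoned that partner B should react readily, since C7 would gain from going tetrahedral in a four-membered ring. The forecaster assumed that the complex of the two partners would cost a little to reorganize. The forecaster guessed a figure for the barrier from these points.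

Then the look of the saddle point. The forecaster concluded that one bond running ahead and the other trailing would average out, so the transition state should be central.

I leave the forecast there and open the calculation. The path has a single stage.

How long is C10-O1 at the saddle point? The optimised structure has C10-O1 at 1.99 Å at the transition state. The forecast of 1.80 Å for C10-O1 was 0.19 Å too short.

Now the oxygen of partner A. The same structure places O2-C7 at 2.27 Å. The forecast of 2.35 Å for O2-C7 was 0.08 Å too long, which counts as a hit.

The closed ring carries C10-O1 at 1.37 Å at the product end of the path and O2-C7 at 1.42 Å.

What of the frontier orbitals? The gap from the HOMO of partner A to the LUMO of partner B at B3LYP-D3(BJ)/def2-SVP, 6.0 eV, is larger than the gap from the HOMO of partner B to the LUMO of partner A at B3LYP-D3(BJ)/def2-SVP, 5.4 eV.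

Now the cost. Energies are given in electronic energy with zero-point energy at M06-2X/def2-TZVP//B3LYP-D3(BJ)/def2-SVP in the gas phase, unless something else is named, and a barrier is counted from the complex of the two partners.

I look at each partner's shape at the saddle point. The electronic distortion energy of partner A at B3LYP-D3(BJ)/def2-SVP in the gas phase, 18.1 kcal/mol, is larger than that of partner B, 2.0 kcal/mol.

The two distorted partners meet with an electronic interaction energy of -18.3 kcal/mol between the two distorted partners at the transition state at B3LYP-D3(BJ)/def2-SVP in the gas phase.

For the whole step the calculation has a -22.1 kcal/mol reaction energy in electronic energy with zero-point energy between the minima at the two ends of the path at M06-2X/def2-TZVP//B3LYP-D3(BJ)/def2-SVP in the gas phase.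

How high is the climb? The calculation arrives at a barrier in electronic energy with zero-point energy above the complex of the two partners at M06-2X/def2-TZVP//B3LYP-D3(BJ)/def2-SVP in the gas phase that comes to 13.7 kcal/mol. The blind forecast of 17.0 kcal/mol for the barrier in electronic energy with zero-point energy above the complex of the two partners at M06-2X/def2-TZVP//B3LYP-D3(BJ)/def2-SVP in the gas phase was 3.3 kcal/mol too high.

That leaves the look of the saddle point. By bond order is meant the Wiberg bond order in the IAO basis, by charge the IAO charge, at B3LYP-D3(BJ)/def2-SVP.

Charge moves between the partners. Partner A has taken up 0.13 e of charge at the transition state, and partner B has given up 0.13 e of charge at the transition state.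

How far have the new bonds come? O2-C7 has made 13% of its change in bond order at the transition state, and C10-O1 has made 27% of its change in bond order. The two forming bonds have made 20% of their change in bond order on average. The blind forecast that the transition state would be central does not hold: the saddle point is early.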